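`[H]/[N:9]=[C:1](\C)N(N)[CH2:2][CH2:5][OH:3]`

The bonds to make are C2-C1 and N9-H3, the bonds to break are C2-C5 and O3-H3, and the reaction as drawn is `[H]/[N:9]=[C:1](\C)N(N)[CH2:2][CH2:5][OH:3]>>C[C:1]1([NH2:9])N(N)[CH2:2]1.[O:3]=[CH2:5]`. A class means here the same pattern of bonds that form, break or change their order, between the same elements; its members are steps of two public data sets, computed anew.

The starting molecule is a single open chain. C1 carries a methyl group, a double bond to N9 and a single bond to a nitrogen that has no label. N9 bears one hydrogen besides that double bond, and C1 bears none. The unlabelled nitrogen has three neighbours: C1, an amino group and the methylene carbon C2. C2 is joined to a second methylene carbon, C5, and C5 carries the oxygen O3 with its hydrogen H3. A two-carbon chain ending in a hydroxyl group therefore hangs on the nitrogen attached to C1. C2 and C5 each carry two hydrogens, and these stay in place throughout.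

The hydroxyl hydrogen H3 passes from oxygen to nitrogen: O3-H3 breaks and N9-H3 is a new bond. At the other end of the chain, C2-C5 breaks and C2-C1 forms. C5-O3 rises to a double bond, and C1-N9 drops to a single bond. At the saddle point the reacting atoms C1, C2, C5, O3, H3 and N9 form a ring of six atoms.

Two molecules come out. One is a three-membered ring of C1, C2 and the unlabelled nitrogen, where C1 now bears the methyl group and an amino group built on N9, and the ring nitrogen keeps its own amino group. The other is formaldehyde, made of C5 and O3.

Barriers from the minimum at the reactant end of the path, in electronic energy, in the gas phase, on geometries optimised at B3LYP-D3(BJ)/def2-SVP. From B3LYP/def2-SVP to B3LYP-D3(BJ)/def2-SVP this step's barrier goes from 69.7 kcal/mol to 69.5 kcal/mol: by -0.2 kcal/mol. Among the 31 steps of its class computed alike the median move is -0.7 kcal/mol; between -1.4 kcal/mol and +0.1 kcal/mol lie eight of ten: this step lies inside that span. What to allow for on a next step of this class computed alike: 0.8 kcal/mol around the barrier at B3LYP/def2-SVP with the class's median added, as in eight of ten or more of these steps. On this step itself 69.7 kcal/mol with the median added gives 69.0 kcal/mol, 0.5 kcal/mol from the 69.5 kcal/mol at B3LYP-D3(BJ)/def2-SVP: within that allowance; with nothing added the two barriers lie 0.2 kcal/mol apart; this step is one of the 31 steps counted.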